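`CNC(=O)[CH2:3][OH:9]>>CNC(=O)[CH:3]=[O:9].[H][H]`

As drawn, the reactant is a secondary amide with a methyl group on nitrogen, and its carbonyl carbon carries a hydroxymethyl group. Two bonds break, C3-H3 and O9-H9, and one bond forms, H3-H9. The products are an aldehyde beside the amide carbonyl and a molecule of hydrogen. The reacting atoms form a ring of four atoms at the transition state.

For the aldehyde and the hydrogen molecule, at the product end of the path the product molecules lie side by side in one complex.

In e, and in the order reactant end of the path, transition state, product end, the named atoms bear these IAO charges, at B3LYP-D3(BJ)/def2-SVP: H3 0.14, 0.02, 0.02; C3 -0.09, 0.10, 0.22; O9 -0.53, -0.64, -0.35; H9 0.34, 0.37, -0.03.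

O9 is the hydroxyl oxygen of the drawing, which ends as the aldehyde oxygen, and at the transition state O9 is more negative than at the reactant end of the path, by 0.11 e, and than at the product end, by 0.29 e.

H3 is one of the two hydrogens on the carbon next to the amide carbonyl, and the two largest shifts toward negative charge among the named atoms on the way to the transition state are H3's and O9's: 0.12 e and 0.11 e.

C3 is that carbon itself, bonded to the amide carbonyl carbon on one side and to the hydroxyl oxygen on the other, and the largest shift toward positive charge among the named atoms on the way to the transition state is C3's: 0.19 e.

Again reactant end, transition state, product end of the path: the Wiberg orders (IAO basis, at B3LYP-D3(BJ)/def2-SVP) of the bonds that change: H3-H9 0.00, 0.26, 0.99; C3-H3 0.94, 0.40, 0.00; O9-H9 0.87, 0.15, 0.00; C3-O9 0.98, 1.15, 1.93.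

O9-H9 is the bond of the hydroxyl group, and H3-H9 joins the two hydrogens that leave as one molecule; among the bonds that form or break the one furthest along at the transition state is O9-H9, which breaks, at 82% of its change in bond order; the one least far along is H3-H9, which forms, at 26%.

Added up over the changing bonds that end at one atom, the Wiberg orders at the reactant end of the path, at the transition state and at the product end come to: O9 (O9-H9 and C3-O9): 1.85, 1.30, 1.93, lowest at the transition state; H3 (H3-H9 and C3-H3): 0.94, 0.66, 0.99, lowest at the transition state; C3 (C3-H3 and C3-O9): 1.92, 1.55, 1.93, lowest at the transition state.

Lowest at the transition state, by 0.10 or more against both ends, in 95, neither lowest nor highest by that much in 5, highest in 0: that is how the sum of the orders of an atom's changing bonds stands in every 100 named atoms, in the steps computed for this set as this one was, that have two or more such bonds and are more negative at the transition state than at either end of the path; O9 is among the 95 with the lowest sum at the transition state.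

For the departure of the hydrogen molecule from the hydroxymethyl group through the ring of four atoms the calculation gives a 91.7 kcal/mol barrier in electronic energy above the minimum at the reactant end of the path at ωB97M-V/def2-TZVP//B3LYP-D3(BJ)/def2-SVP in the gas phase.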